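`c1ccc(-c2cccc[c:1]2[N+:2]#[C-:7])cc1`

Two bonds to track in this series: C1-C7 forms and C1-N2 breaks. C1 is a carbon of a benzene ring. N2 sits on it with a formal plus charge, and C7 is the terminal carbon with a formal minus charge, triply bonded to N2. On the product side the ring carbon holds C7, N2 is the terminal atom, the two atoms are still triply bonded as drawn, and the formal charges are gone. The phenyl member as template: `c1ccc(-c2cccc[c:1]2[N+:2]#[C-:7])cc1>>c1ccc(-c2cccc[c:1]2[C:7]#[N:2])cc1`. All twelve members make this same change.

What varies is one group. It always stands on the ring carbon right next to C1, and none of its own bonds changes. Sorting by what ties it to the ring gives four sets. Six members attach through a carbon of a six-membered carbon ring: phenyl, 3-fluorophenyl, 3,5-difluorophenyl, 3-cyanophenyl, 2-chlorophenyl and 4-acetylphenyl. Of these, only 2-chlorophenyl has its extra atom on the carbon right beside the link between the rings. The oxazol-2-yl member attaches through a carbon of a five-membered ring, and that carbon lies between the ring oxygen and the ring nitrogen. Tert-butyl, methoxymethyl, trifluoromethyl and cyclopropyl attach through a saturated carbon. The acetyl(methyl)amino member attaches through nitrogen.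

Open questions: how high is the climb to the transition state, how much does it shift with the group, and what else shifts with it?

Convention first: unless something else is named, an energy here is an electronic energy at ωB97M-V/def2-TZVP on geometries from B3LYP-D3(BJ)/def2-SVP in the gas phase, and a barrier is counted from the reactant at its lowest located minimum.

Start by pairing a saturated-carbon group with a ring group: the barrier in electronic energy above the reactant at its lowest located minimum at ωB97M-V/def2-TZVP//B3LYP-D3(BJ)/def2-SVP in the gas phase for the 3-cyanophenyl member, 37.1 kcal/mol, is lower than that for the tert-butyl member, 38.4 kcal/mol. Methoxymethyl goes beside the 3-fluorophenyl ring: the barrier in electronic energy above the reactant at its lowest located minimum at ωB97M-V/def2-TZVP//B3LYP-D3(BJ)/def2-SVP in the gas phase for the methoxymethyl member, 36.0 kcal/mol, is lower than that for the 3-fluorophenyl member, 37.2 kcal/mol. The 3,5-difluorophenyl ring goes beside the nitrogen-bound group: the barrier in electronic energy above the reactant at its lowest located minimum at ωB97M-V/def2-TZVP//B3LYP-D3(BJ)/def2-SVP in the gas phase for the 3,5-difluorophenyl member, 37.1 kcal/mol, and that for the acetyl(methyl)amino member, 36.3 kcal/mol, are about the same. The chlorine-bearing ring gets the plain phenyl ring as neighbour: the barrier in electronic energy above the reactant at its lowest located minimum at ωB97M-V/def2-TZVP//B3LYP-D3(BJ)/def2-SVP in the gas phase for the 2-chlorophenyl member, 37.4 kcal/mol, and that for the phenyl member, 37.2 kcal/mol, are about the same. The three-membered and the five-membered ring come next: the barrier in electronic energy above the reactant at its lowest located minimum at ωB97M-V/def2-TZVP//B3LYP-D3(BJ)/def2-SVP in the gas phase for the cyclopropyl member, 37.0 kcal/mol, and that for the oxazol-2-yl member, 37.3 kcal/mol, are about the same. Remaining pair: the barrier in electronic energy above the reactant at its lowest located minimum at ωB97M-V/def2-TZVP//B3LYP-D3(BJ)/def2-SVP in the gas phase for the trifluoromethyl member, 37.8 kcal/mol, and that for the 4-acetylphenyl member, 37.3 kcal/mol, are about the same. As for the spread, the calculation gives a range of 2.4 kcal/mol between the lowest and the highest value of the barrier in electronic energy above the reactant at its lowest located minimum at ωB97M-V/def2-TZVP//B3LYP-D3(BJ)/def2-SVP in the gas phase in the series.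

Which other quantity goes with the barrier? Try the reaction energy. For a first look, take a reaction energy for the tert-butyl member of -20.5 kcal/mol in electronic energy between the separate, relaxed molecules of the two sides at ωB97M-V/def2-TZVP//B3LYP-D3(BJ)/def2-SVP in the gas phase. Beside it stands a reaction energy for the 2-chlorophenyl member of -19.5 kcal/mol in electronic energy between the separate, relaxed molecules of the two sides at ωB97M-V/def2-TZVP//B3LYP-D3(BJ)/def2-SVP in the gas phase. Then comes a reaction energy for the methoxymethyl member of -20.2 kcal/mol in electronic energy between the separate, relaxed molecules of the two sides at ωB97M-V/def2-TZVP//B3LYP-D3(BJ)/def2-SVP in the gas phase. Across the series the barrier in electronic energy above the reactant at its lowest located minimum at ωB97M-V/def2-TZVP//B3LYP-D3(BJ)/def2-SVP in the gas phase shows no usable straight-line relation with the reaction energy in electronic energy between the separate, relaxed molecules of the two sides at ωB97M-V/def2-TZVP//B3LYP-D3(BJ)/def2-SVP in the gas phase.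

Now the bonds themselves. Bond orders are Wiberg bond orders in the IAO basis and charges are IAO charges, at B3LYP-D3(BJ)/def2-SVP. How far have C1-C7 and C1-N2 come at the transition state? C1-C7 stands at 62% of its change in bond order at the transition state of the phenyl member, and C1-N2 stands at 59% of its change in bond order. The transition state of the phenyl member is late. Now the five-membered ring: C1-C7 stands at 62% of its change in bond order at the transition state of the oxazol-2-yl member, and C1-N2 stands at 58% of its change in bond order. The transition state of the oxazol-2-yl member is central. On to the fluorinated saturated carbon: C1-C7 stands at 61% of its change in bond order at the transition state of the trifluoromethyl member, and C1-N2 stands at 57% of its change in bond order. The transition state of the trifluoromethyl member is central.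

Then the distance itself, at two saturated-carbon groups: the optimised structures have a C1-C7 distance of 1.65 Å at the transition state of the tert-butyl member and a C1-C7 distance of 1.63 Å at the transition state of the cyclopropyl member.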